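The drawn structures already fix which groups stand at the reacting atoms. The reaction as drawn is `C/[CH:6]=[CH:3]/[CH:2]=[CH2:4].O=C1NC(=O)[CH:5]=[CH:1]1>>C[C@H:6]1[CH:3]=[CH:2][CH2:4][C@H:1]2C(=O)NC(=O)[C@@H:5]12`. The diene `C/[CH:6]=[CH:3]/[CH:2]=[CH2:4]` is an open chain of four carbons in the order C4, C2, C3, C6. C4 is a methylene end with two hydrogens, and C6 is the other end and bears a methyl group. The dienophile `O=C1NC(=O)[CH:5]=[CH:1]1` is a five-membered imide ring made of C1, C5, two carbonyl carbons and one nitrogen that carries a hydrogen. Each of C1 and C5 holds one hydrogen and is bonded to a carbonyl carbon. Two bonds must form, C4-C1 and C6-C5, and they close a new ring of six atoms that also holds C2 and C3. In the drawn product C4-C2, C3-C6 and C1-C5 each drop to a single bond, and C2-C3 rises to a double bond. The methyl group stays on C6.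

Both paths make these same two bonds, and they go by the names endo and exo. On the endo path the rest of the dienophile's ring, the ring that holds C1 and C5, points towards the diene's two inner carbons, C2 and C3, and the product is `C[C@H:6]1[CH:3]=[CH:2][CH2:4][C@H:1]2C(=O)NC(=O)[C@@H:5]12`. On the exo path that ring points away from C2 and C3, and the product is `C[C@@H:6]1[CH:3]=[CH:2][CH2:4][C@H:1]2C(=O)NC(=O)[C@@H:5]12`. The two drawn products differ in the configuration at C6.

In the endo arrangement the two carbonyl groups should overlap with the filled orbitals of the diene at C2 and C3. The forecaster reasoned that both carbonyl groups would contribute because the ring locks them pointing the same way. The forecaster expected a cost on the same path from the methyl group on C6 lying near the ring. The exo arrangement was expected to relieve that contact and to lose the overlap. The forecaster judged that the overlap would outweigh the cost. The forecaster expected that the endo path would have the lower barrier. The forecaster guessed a size for that gap as well.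

What follows is electronic energy at ωB97M-V/def2-TZVP on geometries from B3LYP-D3(BJ)/def2-SVP in the gas phase, with each barrier counted from the separated molecules, wherever nothing else is named. The blind forecast that the endo path would have the lower barrier holds: the barrier in electronic energy above the separated molecules at ωB97M-V/def2-TZVP//B3LYP-D3(BJ)/def2-SVP in the gas phase on the exo path, 13.5 kcal/mol, is higher than that on the endo path, 11.1 kcal/mol. As for the size of the gap, the blind forecast of 2.0 kcal/mol for the gap by which the endo path would lie below the other, both barriers taken in electronic energy above the separated molecules at ωB97M-V/def2-TZVP//B3LYP-D3(BJ)/def2-SVP in the gas phase, came out 0.4 kcal/mol too small, which counts as a hit.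

Each path has a transition state in which the reacting atoms form a ring of six atoms. The next question concerns the two forming bonds, C4-C1 and C6-C5, in each of these structures. In the optimised endo structure, C6-C5 at the endo transition state, 2.34 Å, is longer than C4-C1, 2.20 Å. In the optimised exo structure, C4-C1 at the exo transition state, 2.20 Å, is shorter than C6-C5, 2.36 Å. A measure is needed for how far the bonds have changed: bond orders are Wiberg bond orders in the IAO basis, at B3LYP-D3(BJ)/def2-SVP. Side by side, the two paths are about the same in the C4-C1 distance, the C6-C5 distance, the mean share of their change in bond order that the two forming bonds have made and the synchronicity, all at the transition state. As to the position along the path, the transition state is early in both paths.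

Back at the energies of the two saddle points, the barrier in electronic energy above the separated molecules at ωB97M-V/def2-TZVP//B3LYP-D3(BJ)/def2-SVP in the gas phase of the exo path lies 2.4 kcal/mol above that of the endo path. The endo path is favoured over the exo path, of the paths computed. Each path ends at its own product, and the reaction energy in electronic energy between the separate, relaxed molecules of the two sides at ωB97M-V/def2-TZVP//B3LYP-D3(BJ)/def2-SVP in the gas phase on the endo path, -47.4 kcal/mol, and that on the exo path, -46.9 kcal/mol, are about the same. For comparison, the barrier in electronic energy above the separated molecules at B3LYP-D3(BJ)/def2-SVP in the gas phase on the endo path, 4.4 kcal/mol, is lower than that on the exo path, 6.4 kcal/mol.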